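What does the drawing alone tell before a single energy is known? The reactant is `N[N:6](C[C:3](O)=[O:2])[CH:8]=O`, the product `N[N:6]1C[C@@:3]1(O)[O:2][CH:8]=O`. In the reactant N6 carries three neighbours: an amino nitrogen, the formyl carbon C8, and a methylene carbon that leads on to the acid carbon C3. C3 bears a hydroxyl oxygen and, by a double bond, O2.

In the product N6 is joined to C3, so a ring of three atoms closes: N6, the methylene carbon and C3. The formyl group has left the nitrogen and now hangs on O2. Read bond by bond: N6-C3 forms. C8-O2 forms. N6-C8 breaks. C3-O2 drops to a single bond. The reacting atoms N6, C3, O2 and C8 make a ring of four atoms at the transition state.

Which of these changes has come furthest at the saddle point? A word on the yardstick is needed: the bond orders are of Wiberg's kind, in the IAO basis, at B3LYP-D3(BJ)/def2-SVP. By that yardstick N6-C3 is further along than C8-O2 at the transition state, and at the transition state, N6-C8 is less advanced than N6-C3. What of the formyl group's two partners? There, at the transition state, C8-O2 and N6-C8 are about equally far along. Along the path as a whole, the saddle point is central.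

How high is the climb? That question means nothing until the convention is fixed: barriers are counted from the minimum at the reactant end of the path; unless something else is named they are given in electronic energy, in the gas phase, at ωB97M-V/def2-TZVP//B3LYP-D3(BJ)/def2-SVP. For this rearrangement the calculation finds a 72.5 kcal/mol barrier in electronic energy above the minimum at the reactant end of the path at ωB97M-V/def2-TZVP//B3LYP-D3(BJ)/def2-SVP in the gas phase. And where does the path end? The product side brings a reaction energy of 42.1 kcal/mol in electronic energy between the minima at the two ends of the path at ωB97M-V/def2-TZVP//B3LYP-D3(BJ)/def2-SVP in the gas phase.

Now the sceptic's real question: how near to that barrier does one get from related reactions, with nothing computed for the case itself? What must be known is what counts as related, and how many relatives there are. The class is defined by the bonds that form, break and change their bond order (N6-C3 and C8-O2 form, N6-C8 breaks, and C3-O2 changes its bond order), by one reactant molecule and by the RGD1 data set, computed anew at B3LYP-D3(BJ)/def2-SVP; nothing else is shared by rule. The numbers of the class are counted over the 33 reactions of this class from the RGD1 data set that we have computed anew, each with a path of our own that joins its two ends.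

Where does the middle of these barriers lie? The count yields a median barrier of the class of 67.8 kcal/mol in electronic energy above the minimum at the reactant end of the path. That number is the anchor; it is a median, and it is not this reaction's barrier. What does the card then say for the present molecule, when this molecule is kept out of the count? Here the class card's estimate of 67.7 kcal/mol for the barrier in electronic energy above the minimum at the reactant end of the path at ωB97M-V/def2-TZVP//B3LYP-D3(BJ)/def2-SVP in the gas phase, made without this reaction, came out 4.8 kcal/mol too low. How far does such an estimate stray when the test is repeated through the set? The answer is a mean absolute error of 6.2 kcal/mol for the card's own estimate of the barrier in electronic energy (the median of the other members), each member left out in turn.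

Can lengths be estimated in the same way? For the bond that takes up the formyl group, the set has a median C8-O2 length of 1.81 Å at the transition states of the class, between a 10th-percentile C8-O2 length of 1.60 Å and a 90th-percentile C8-O2 length of 1.90 Å. For the bond that gives it up, there is a median N6-C8 length of 1.72 Å, with a 10th-percentile N6-C8 length of 1.60 Å.

What follows for this reaction's three bonds? For the ring closure, the class card's estimate of 1.49 Å for N6-C3 at the transition state, made without this reaction, came out 0.07 Å too short. For the new bond to oxygen, the class card's estimate of 1.82 Å for C8-O2 at the transition state, made without this reaction, came out 0.16 Å too long. For the bond to nitrogen that is given up, the class card's estimate of 1.73 Å for N6-C8 at the transition state, made without this reaction, came out 0.04 Å too long. The optimised saddle point itself has N6-C3 at 1.56 Å and C8-O2 at 1.66 Å and N6-C8 at 1.69 Å at the transition state.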